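Which bonds have to be made in `CC(C)[CH:7]=[C:2]=O.Fc1cc(F)cc([CH:8]=[O:1])c1>>CC(C)[C@@H:7]1[C:2](=O)[O:1][C@H:8]1c1cc(F)cc(F)c1`, and which are gone on the right-hand side? The step drawn here, read from left to right, is a [2+2] cycloaddition of a ketene with a carbonyl compound to a beta-lactone.

You need two new bonds, C7-C8 and C2-O1. And what is gone? No pair of atoms comes apart completely: C7-C2 drops to a single bond, and C8-O1 drops to a single bond.

What do you have on the left? One molecule is the ketene. Its central carbon is C2, doubly bonded to C7 and to an unlabelled oxygen, and C7 bears one hydrogen and an isopropyl group. The other molecule is an aldehyde. Its carbonyl group is C8 and O1, and C8 bears one hydrogen and a phenyl ring. Where are the fluorines? That ring carries two fluorine atoms, both meta to C8.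

And on the right? You have one molecule, and it contains a four-membered ring. The ring runs C7, C2, O1, C8 and closes through the new bond C7-C8. What has become of the unlabelled oxygen? It stands outside the ring as the carbonyl oxygen on C2, and O1 is now the ring oxygen of a cyclic ester. The drawing also gives C7 and C8 each a defined configuration in the product.

A reaction energy is the difference between the separate, relaxed molecules of the two sides; all energies are electronic energies in the gas phase; the geometries come from B3LYP-D3(BJ)/def2-SVP and stay the same at both levels. This step's reaction energy is -30.9 kcal/mol at M06-2X/def2-TZVP and -33.1 kcal/mol at ωB97M-V/def2-TZVP: the reaction energy shifts by -2.2 kcal/mol. Among the 383 steps counted for this class, shifts run from -2.2 kcal/mol to -1.2 kcal/mol in eight cases of ten, with a median of -1.7 kcal/mol; this step, one of those counted, lies at the lower end of that span. For a further step of this class, take 1.7 kcal/mol off the value at M06-2X/def2-TZVP, and the result estimates that step's reaction energy at ωB97M-V/def2-TZVP; 0.5 kcal/mol is the margin, that span's farthest reach from its median; the margin tells how well the one level can stand in for the other in this class, not how accurate either is. For this step the rule yields -30.9 kcal/mol less 1.7 kcal/mol, that is -32.6 kcal/mol; the value computed at ωB97M-V/def2-TZVP is -33.1 kcal/mol, 0.5 kcal/mol away, inside the margin.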